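Note to self on `FC(F)(F)[C:5]([CH:3]=[CH2:6])=[CH2:2].C/[N:4]=[CH:1]/c1ccncc1>>C[N:4]1[CH2:6][CH:3]=[C:5](C(F)(F)F)[CH2:2][C@H:1]1c1ccncc1`: the trifluoromethyl group sits on C5, which carries the methylene end C2 and links through C3 to the second methylene end C6. On the other partner, N4 bears a methyl group and C1 bears a pyridine ring, and C1 and N4 are doubly bonded.

As drawn, from left to right, this step is a hetero-Diels-Alder reaction of a diene with a heterodienophile.

Two new bonds form, C2-C1 and C6-N4. C2-C5, C3-C6 and C1-N4 each drop to a single bond, and C5-C3 rises to a double bond. The transition state here is exo, with a ring of six reacting atoms.

What would one guess from the drawing alone? The forecaster reasoned that the trifluoromethyl group would make the diene a poor donor. It judged the imine to be only weakly activated. The forecaster thought neither partner would complement the other. A carbon-nitrogen bond was thought to give less in return than a second carbon-carbon bond. The forecaster reasoned that the nitrogen lone pair would repel the diene electrons during approach. It expected the barrier to sit above that of a hydrocarbon case. For the overall energy, the forecaster reasoned that two pi bonds would become two sigma bonds, one of them to nitrogen. It expected the new ring to repay the lost conjugation. The step should then be clearly downhill, though less so than an all-carbon case.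

Now the numbers.

The setting, unless another is named: electronic energy, ωB97M-V/def2-TZVP//B3LYP-D3(BJ)/def2-SVP, the gas phase, with a barrier measured from the separated molecules.

For the saddle point, the calculation arrives at a barrier that comes to 19.6 kcal/mol in electronic energy above the separated molecules at ωB97M-V/def2-TZVP//B3LYP-D3(BJ)/def2-SVP in the gas phase.

The blind forecast of 27.0 kcal/mol for the barrier in electronic energy above the separated molecules at ωB97M-V/def2-TZVP//B3LYP-D3(BJ)/def2-SVP in the gas phase turned out 7.4 kcal/mol too high.

Same saddle point, different kinds of energy. The first correction brings a barrier that comes to 21.4 kcal/mol in electronic energy with zero-point energy above the separated molecules at ωB97M-V/def2-TZVP//B3LYP-D3(BJ)/def2-SVP in the gas phase. Next comes a barrier that comes to 20.7 kcal/mol in enthalpy above the separated molecules at ωB97M-V/def2-TZVP//B3LYP-D3(BJ)/def2-SVP in the gas phase. Then there is a barrier that comes to 34.8 kcal/mol in free energy (harmonic, 1 atm) above the separated molecules at ωB97M-V/def2-TZVP//B3LYP-D3(BJ)/def2-SVP in the gas phase. Switching the standard state gives a barrier that comes to 32.9 kcal/mol in free energy (harmonic, 1 M) above the separated molecules at ωB97M-V/def2-TZVP//B3LYP-D3(BJ)/def2-SVP in the gas phase.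

The treatment of low modes after Grimme gives each vibration an entropy between that of a harmonic oscillator and that of a free rotor, closer to the rotor the softer the vibration, while zero-point energy and enthalpy stay harmonic. That treatment brings a barrier that comes to 36.0 kcal/mol in free energy (low modes after Grimme, 1 atm) above the separated molecules at ωB97M-V/def2-TZVP//B3LYP-D3(BJ)/def2-SVP in the gas phase. Its counterpart on the other standard state is a barrier that comes to 34.1 kcal/mol in free energy (low modes after Grimme, 1 M) above the separated molecules at ωB97M-V/def2-TZVP//B3LYP-D3(BJ)/def2-SVP in the gas phase.

Now keep the geometries and vary the method. One set of structures, the saddle point and the minima on both sides as optimised at B3LYP-D3(BJ)/def2-SVP, gives a barrier in electronic energy above the separated molecules in the gas phase of 12.1 kcal/mol at B3LYP-D3(BJ)/def2-SVP, 23.3 kcal/mol at B3LYP/6-31G(d), 16.5 kcal/mol at M06-2X/6-311+G(d,p) and 19.6 kcal/mol at ωB97M-V/def2-TZVP. Against the geometry's own level, from B3LYP-D3(BJ)/def2-SVP to B3LYP/6-31G(d)//B3LYP-D3(BJ)/def2-SVP the barrier, counted from the separated molecules, rises by 11.2 kcal/mol; both barriers are in electronic energy in the gas phase. Beside that, from B3LYP-D3(BJ)/def2-SVP to M06-2X/6-311+G(d,p)//B3LYP-D3(BJ)/def2-SVP the barrier, counted from the separated molecules, rises by 4.4 kcal/mol; both barriers are in electronic energy in the gas phase.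

Continuum solvent comes last, in four shifts. To start, going from the gas phase to a conductor-like polarizable continuum model of acetonitrile at B3LYP-D3(BJ)/def2-SVP, in electronic energy, raises the barrier, counted from the separated molecules, by 1.2 kcal/mol. Next, going from the gas phase to the SMD (solvation model based on density) continuum model of acetonitrile at B3LYP-D3(BJ)/def2-SVP, in electronic energy, moves the barrier, counted from the separated molecules, by 0.4 kcal/mol: the two values count as about the same. Then, going from the gas phase to a conductor-like polarizable continuum model of toluene at B3LYP-D3(BJ)/def2-SVP, in electronic energy, moves the barrier, counted from the separated molecules, by 0.7 kcal/mol: the two values count as about the same. Finally, going from the gas phase to the SMD (solvation model based on density) continuum model of toluene at B3LYP-D3(BJ)/def2-SVP, in electronic energy, moves the barrier, counted from the separated molecules, by 0.4 kcal/mol: the two values count as about the same.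

That leaves where the step leads. The calculation reaches a reaction energy that comes to -35.1 kcal/mol in electronic energy between the separate, relaxed molecules of the two sides at ωB97M-V/def2-TZVP//B3LYP-D3(BJ)/def2-SVP in the gas phase.

The blind forecast of -26.0 kcal/mol for the reaction energy in electronic energy between the separate, relaxed molecules of the two sides at ωB97M-V/def2-TZVP//B3LYP-D3(BJ)/def2-SVP in the gas phase turned out 9.1 kcal/mol too high.

The path shows a reaction energy that comes to -30.0 kcal/mol in electronic energy between the minima at the two ends of the path at ωB97M-V/def2-TZVP//B3LYP-D3(BJ)/def2-SVP in the gas phase. The geometry's own level has a reaction energy that comes to -28.1 kcal/mol in electronic energy between the minima at the two ends of the path at B3LYP-D3(BJ)/def2-SVP in the gas phase.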